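Notes to self, the step as drawn: `C(=C/c1cccs1)/c1cn(C[CH:4]=[CH2:5])nn1.Fc1ccc([C:1]#[N+:7][O-:6])cc1>>Fc1ccc([C:1]2=[N:7][O:6][C@H:4](Cn3cc(/C=C\c4cccs4)nn3)[CH2:5]2)cc1`.

Groups on the reacting atoms. C5 is the terminal alkene carbon and carries hydrogens alone. C4 is its internal neighbour and bears the methylene that links it to a triazole nitrogen. C1 is the nitrile oxide carbon and bears the fluorophenyl ring, with N7 between it and O6. The thiophene-bearing alkene on the triazole is drawn the same on both sides.

The reaction is a cycloaddition of a nitrile oxide to a terminal alkene.

C5-C1 and C4-O6 form, and C5-C4 turns into a single bond. C1-N7 is drawn triple in the reactant and double in the product. The product holds a new five-membered ring.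

The forecaster had the structures, the bonds that change, the method and what was asked, and no number. The forecaster reasoned that C1 was the softer terminus with the better overlap, so C5-C1 should be the shorter forming bond. The oxygen should stay further from C4. The forecaster reasoned that the methylene kept the alkene out of conjugation with the triazole. It thought the fluorophenyl ring would leave the reactivity of the dipole nearly unchanged. The forecaster thought the bending of the dipole at C1 and N7 would be the main cost of the barrier. Orbital interaction and dispersion between the partners should repay part of that cost. Both geometries and energies come from a neural network potential, OrbMol v2. The potential stands in for ωB97M-V with def2-TZVPD. A small network trained on like steps at the potential's target DFT level corrected both geometries and energies.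

Next question: how long are the forming bonds? The computed structure has C5-C1 at 2.14 Å and C4-O6 at 2.23 Å in the transition structure. For the carbon-carbon distance, the forecast of 2.22 Å for C5-C1 is 0.08 Å longer than the calculated value. The forecast of 2.45 Å for C4-O6 is 0.22 Å longer than the calculated value.

How far have the bonds changed? GFN2-xTB provided the Wiberg bond orders and the charges. The forming bonds stand at a bond order of 0.29 for C5-C1 in the transition state and a bond order of 0.21 for C4-O6. The alkene and nitrile oxide bonds show a bond order of 1.66 for C5-C4, a bond order of 2.06 for C1-N7 and a bond order of 1.38 for N7-O6.

Which of the two reactants gives electrons? The substrate has given up electron density at the transition state, and the fluorophenyl nitrile oxide has taken up electron density at the saddle point.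

Now the energies. Gas-phase electronic energy is meant, counted from the separated molecules.

How high is the step? The calculation shows a barrier of 7.4 kcal/mol. The blind guess of 10.0 kcal/mol for the barrier lies 2.6 kcal/mol over the calculated value. The barrier comes from one initial conformer.

On the product side, the computed step closes with an energy change of -53.4 kcal/mol between the isolated, relaxed molecules of the two sides.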